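The question is which bonds change in the step `C[CH:1]=[CH2:4].CC[CH:9]([OH:6])[CH2:3]O>>C[CH:1]([CH3:4])[CH2:3]O.CC[CH:9]=[O:6]`, and what its barrier comes to in two kinds of calculation.

Propene, `[CH2:4]=[CH:1]C`, has a methyl group and one hydrogen on C1, and C4 is its methylene end, bearing two hydrogens; C1 and C4 share the double bond. In the diol, `CC[CH:9]([OH:6])[CH2:3]O`, C9 bears an ethyl group, one hydrogen, the hydroxyl group made up of O6 and H6, and the neighbouring carbon C3. C3 is a methylene carbon that bears the other hydroxyl group.

Steps of two public data sets, computed anew, with the same pattern of forming, breaking and order-changing bonds between the same elements make up its class.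

Every species in the step is neutral, and none holds a ring as drawn. Two bonds form and two break, and two further bonds change their order. H6 passes from O6 to C4: the O6-H6 bond breaks and the C4-H6 bond forms. C3 passes from C9 to C1, taking its hydroxyl group with it: the C9-C3 bond breaks and the C1-C3 bond forms. C1-C4 drops to a single bond, and C9-O6 rises to a double bond. At the saddle point the reacting atoms form a ring of six atoms, running C1, C4, H6, O6, C9, C3 and back to C1. New in isobutyl alcohol, `C[CH:1]([CH3:4])[CH2:3]O`, is the branch at C1, which now bears two methyl groups, C4 being one of them, and the hydroxymethyl group of C3. New in propanal, `CC[CH:9]=[O:6]`, is the aldehyde group at C9, which keeps its ethyl group and its hydrogen.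

The geometries come from B3LYP-D3(BJ)/def2-SVP; the barriers, electronic energies in the gas phase, count from the separated molecules. This step's barrier reads 78.0 kcal/mol at B3LYP/def2-SVP and 70.6 kcal/mol at B3LYP-D3(BJ)/def2-SVP, a move by -7.4 kcal/mol. The 68 steps of its class computed alike show -6.6 kcal/mol in the median for that change, eight of ten between -8.1 kcal/mol and -5.6 kcal/mol: this step lies inside that span. The barrier at B3LYP/def2-SVP with the class's median added came within 1.5 kcal/mol of the barrier at B3LYP-D3(BJ)/def2-SVP in eight of ten or more of these steps: allow for as much on a next step of the class. For this step too the sum came within the allowance: 71.4 kcal/mol, 0.8 kcal/mol from its barrier at B3LYP-D3(BJ)/def2-SVP; with nothing added the two barriers lie 7.4 kcal/mol apart; this step is itself among the 68 steps counted.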